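Begin with what the drawing alone can vouch for: `CC[C:2]#[N+:6][CH2-:4].C/[CH:1]=[N:8]/C>>CC[C:2]1=[N:6][CH2:4][N:8](C)[C@@H:1]1C`. In `[CH2-:4][N+:6]#[C:2]CC` C2 carries an ethyl group and is triply bonded to N6, which bears the positive charge. N6 also holds C4, a methylene end that bears the negative charge, and C4 has only its two hydrogens besides. In `C/[CH:1]=[N:8]/C` C1 carries a methyl group and one hydrogen and is double-bonded to N8, and N8 carries a methyl group of its own. Now read the other side, `CC[C:2]1=[N:6][CH2:4][N:8](C)[C@@H:1]1C`: this molecule holds a five-membered ring and no formal charge. C2 is bonded to C1 there, C4 to N8, and N6 stands between C2 and C4, with a double bond to C2. C1 still has its methyl group, N8 its methyl group and C2 its ethyl group, and C4 is a ring methylene between N6 and N8. Two bonds form, C2-C1 and C4-N8, and C1-N8 drops to a single bond.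

As drawn, from left to right, this step is a 1,3-dipolar cycloaddition of a nitrile ylide to an imine.

What the step costs and where the atoms stand along the way remain open. The terms need stating at this point: unless something else is named, an energy here is an electronic energy at B3LYP-D3(BJ)/def2-SVP in the gas phase, and a barrier is counted from the complex of the two partners. For the bonds, bond orders are Wiberg bond orders in the IAO basis.

How far apart are C2 and C1, and C4 and N8, at a point on the climb? At 23% of the stretch of the path in which the bonds change the electronic energy at B3LYP-D3(BJ)/def2-SVP in the gas phase is 8.5 kcal/mol above the complex of the two partners, with C2-C1 at 2.50 Å (bond order 0.14), C4-N8 at 2.60 Å (0.10).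

Keep C2, C1, C4 and N8 in view. Where, on this stretch, does the transition state lie? The transition state comes at 42% of the stretch of the path in which the bonds change. And how high is it? The calculation gives a 10.6 kcal/mol barrier in electronic energy above the complex of the two partners at B3LYP-D3(BJ)/def2-SVP in the gas phase, and an 11.3 kcal/mol barrier in electronic energy above the complex of the two partners at ωB97M-V/def2-TZVP//B3LYP-D3(BJ)/def2-SVP in the gas phase stands beside it. How far have the bonds come at that saddle point? Judged by how far the bond changes have come at the transition state, 26% on average (under 40% early, over 60% late), the transition state is early; the per cent of the stretch says where it lies on the way, which is another measure. Along the path the bonds change in one stage.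

What has become of the gaps C2-C1 and C4-N8 on the far side of the saddle point? At 76% of the stretch of the path in which the bonds change the electronic energy at B3LYP-D3(BJ)/def2-SVP in the gas phase is 11.4 kcal/mol below the complex of the two partners, with C2-C1 at 1.96 Å (bond order 0.73), C4-N8 at 1.83 Å (0.77). Note that at 76% of that stretch the path is not yet at its end: the energy there lies 44.6 kcal/mol above the minimum at the product end of the path. The step as a whole comes with a reaction energy in electronic energy between the minima at the two ends of the path at B3LYP-D3(BJ)/def2-SVP in the gas phase that comes to -56.0 kcal/mol.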